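Read as drawn, `[CH2:1]=[C:8](OC)[O:2][CH2:9][C:6](=[CH2:7])C(=O)N(C)C` and `[CH2:7]=[C:6](Br)[CH2:9][O:2][C:8](=[CH2:1])OC` share one frame. C8 carries a methoxy group, the methylene end C1 and the oxygen O2; O2 is joined to the methylene carbon C9, C9 to C6, and C6 to the methylene end C7. The one change sits on C6: a dimethylcarbamoyl group in one member, a bromo group in the other. C6 gains no neighbour and loses none. It stands next to C7, where C1-C7 forms, and next to C9, where O2-C9 breaks. At the transition state the reacting atoms form a ring of six atoms, a boat in both members.

From these structures the forecaster reasoned that C1 would attack C7 as the nucleophilic end. It argued that a group on C6 pulling electron density out of the double bond by conjugation should make C7 a better acceptor. The forecaster expected the dimethylcarbamoyl group to do this as a conjugated carbonyl, with no conjugation to give up between reactant and product. Bromine was thought to withdraw inductively and to push back through its lone pairs, which should leave a small polarizing effect on C7. The forecaster expected the dimethylcarbamoyl member to have the lower barrier, and it guessed a size for the gap.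

What follows is electronic energy at ωB97M-V/def2-TZVP on geometries from B3LYP-D3(BJ)/def2-SVP in the gas phase wherever nothing else is named, with each barrier counted from the reactant at its lowest located minimum. On the ordering of the two members, the blind forecast that the dimethylcarbamoyl member would have the lower barrier holds: the barrier in electronic energy above the reactant at its lowest located minimum at ωB97M-V/def2-TZVP//B3LYP-D3(BJ)/def2-SVP in the gas phase for the bromo member, 28.4 kcal/mol, is higher than that for the dimethylcarbamoyl member, 24.3 kcal/mol. The blind forecast of 2.5 kcal/mol for the gap by which the dimethylcarbamoyl member would lie below the other, both barriers taken in electronic energy above the reactant at its lowest located minimum at ωB97M-V/def2-TZVP//B3LYP-D3(BJ)/def2-SVP in the gas phase, came out 1.6 kcal/mol too small, which counts as a hit. From one member to the other, the barrier in electronic energy above the reactant at its lowest located minimum at ωB97M-V/def2-TZVP//B3LYP-D3(BJ)/def2-SVP in the gas phase of the bromo member lies 4.1 kcal/mol above that of the dimethylcarbamoyl member.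

Each transition state can now be read bond by bond. Charges are IAO charges and bond orders are Wiberg bond orders in the IAO basis, at B3LYP-D3(BJ)/def2-SVP. Next to the changed group stands C7, and the new bond C1-C7 is the one to ask about now. The share of its change in bond order that C1-C7 has made at the transition state of the bromo member, 31%, is smaller than that at the transition state of the dimethylcarbamoyl member, 37%. On the other side of C6 stands C9, with the breaking bond O2-C9. The share of its change in bond order that O2-C9 has made at the transition state of the bromo member, 44%, is larger than that at the transition state of the dimethylcarbamoyl member, 35%. Inside the dimethylcarbamoyl member, C1-C7 and O2-C9 are about equally far along at the transition state of the dimethylcarbamoyl member. For the place of the saddle point on the path, the transition state is early in both members.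

C9 is the atom that gives up the oxygen, and its charge comes next. The charge on C9 at the transition state of the dimethylcarbamoyl member, -0.07 e, is more positive than that at the transition state of the bromo member, -0.10 e. At the other reacting carbons, the two members are about the same in the charge on C1 and the charge on C7, all at the transition state.

The step ends in a product with the ester carbonyl at C8 and a new methylene end at C9, in both members. The reaction energy in electronic energy between the separate, relaxed molecules of the two sides at ωB97M-V/def2-TZVP//B3LYP-D3(BJ)/def2-SVP in the gas phase for the dimethylcarbamoyl member, -39.1 kcal/mol, is lower than that for the bromo member, -37.4 kcal/mol. Beside the two barriers above stands a second pair: the barrier in electronic energy above the reactant at its lowest located minimum at B3LYP-D3(BJ)/def2-SVP in the gas phase for the bromo member, 23.1 kcal/mol, is higher than that for the dimethylcarbamoyl member, 18.5 kcal/mol.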